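In `C/[CH:9]=[CH:13]/[CH2:2][O:7][c:10]1[cH:4][cH:6][c:1](Br)[cH:11][cH:3]1` an ether oxygen, O7, links a benzene ring at C10 to the methylene carbon C2 of a crotyl chain. The chain continues from C2 through C13 to C9, with the drawn double bond between C13 and C9, and C9 bears a methyl group. On the ring, C4 and C3 flank C10 and each carries a hydrogen; the bromine sits on C1, opposite C10 across the six-membered ring. The labelled reaction is `C/[CH:9]=[CH:13]/[CH2:2][O:7][c:10]1[cH:4][cH:6][c:1](Br)[cH:11][cH:3]1>>C[C@@H:9]([CH:13]=[CH2:2])[C@@H:4]1[C:10](=[O:7])[CH:3]=[CH:11][C:1](Br)=[CH:6]1`. Read against the product `[CH2:2]=[CH:13][C@H:9](C)[C@H:4]1[CH:6]=[C:1](Br)[CH:11]=[CH:3][C:10]1=[O:7]`, C4-C9 forms and O7-C2 breaks. In the drawn structures C10-O7 rises to a double bond, C2-C13 rises to a double bond, and C13-C9 drops to a single bond. C4 ends as a ring carbon with four single bonds, joined to the methyl-bearing C9, so two neighbouring stereocentres are created. The transition state has the chair shape.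

From the structures alone, the forecaster reasoned that both bond events belong to a single cyclic reorganisation, so that the path should run from reactant to dienone with no intermediate. The forecaster argued that the ring gives up its delocalised character in the product, so the barrier should be above that of an aliphatic analogue. It reasoned that the remote bromine should change the barrier hardly at all, while the methyl group on C9 was expected to add slightly to it. On sequence, the forecaster thought that the carbon-oxygen bond is the weaker of the two (mistakenly, since the dienone's new carbon-carbon bond is weaker) and that the oxygen lone pairs would support the developing carbonyl, while the ring would resist the new carbon-carbon bond; the ether bond was thus expected to change before the carbon-carbon bond. The forecaster judged that the product would differ from the reactant in energy only slightly, so that the transition state should be central.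

Two conventions are needed for what comes next. For energies, unless something else is named, an energy here is an electronic energy at B3LYP-D3(BJ)/def2-SVP in the gas phase, and a barrier is counted from the minimum at the reactant end of the path. For the bonds, by bond order is meant the Wiberg bond order in the IAO basis, by charge the IAO charge.

Near the reactant end of the path the things to look at are the distance from the ring carbon to the chain terminus and the state of the ether bond: at 4% of the stretch of the path in which the bonds change the electronic energy at B3LYP-D3(BJ)/def2-SVP in the gas phase is 12.4 kcal/mol above the minimum at the reactant end of the path, with C4-C9 at 2.65 Å (bond order 0.04), O7-C2 at 1.52 Å (0.85). The next question is where each of the two bonds passes the midpoint of its change. O7-C2 reaches half of its change at 36% of the stretch of the path in which the bonds change, and C4-C9 reaches half of its change at 65% of that stretch. On the sequence, the blind forecast that O7-C2 would change before C4-C9 along the path holds: along the path O7-C2 changes before C4-C9.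

Where does the top of the path stand within this stretch? In the calculation the transition state lies at 57% of the stretch of the path in which the bonds change, and at the transition state, O7-C2 is further along than C4-C9. The blind forecast that the transition state would be central holds: judged by how far the bond changes have come, the transition state is central.

The climb to that point comes out as a barrier of 33.9 kcal/mol in electronic energy above the minimum at the reactant end of the path at B3LYP-D3(BJ)/def2-SVP in the gas phase. A single-point energy on the same geometries yields a barrier of 40.1 kcal/mol in electronic energy above the minimum at the reactant end of the path at ωB97M-V/def2-TZVP//B3LYP-D3(BJ)/def2-SVP in the gas phase. As to the height, the blind forecast of 32.0 kcal/mol for the barrier in electronic energy above the minimum at the reactant end of the path at B3LYP-D3(BJ)/def2-SVP in the gas phase was 1.9 kcal/mol too low, which counts as a hit.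

Beyond the saddle point the same two distances are followed toward the dienone, and near the product end at 97% of the stretch of the path in which the bonds change the electronic energy at B3LYP-D3(BJ)/def2-SVP in the gas phase is 22.4 kcal/mol above the minimum at the reactant end of the path, with C4-C9 at 1.69 Å (bond order 0.83), O7-C2 at 2.55 Å (0.04). Concerning the form of the profile, the blind forecast that the path would run in one stage holds: the path has a single stage.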